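`CC[c:3]1o[cH:4][c:5](N)[cH:9]1`

An ethyl group stands on C3 and an amino group on C5, and C4 and C9 each carry one hydrogen, in the step drawn as `CC[c:3]1o[cH:4][c:5](N)[cH:9]1>>CC[C:3]12O[CH:4]1[C:5](N)=[CH:9]2`. This step is classed by the bonds that change in it: a carbon-carbon bond forms, an aromatic carbon-carbon bond becomes a double bond, two aromatic carbon-carbon bonds become single bonds and two aromatic carbon-oxygen bonds become single bonds; the other members are steps that start from one molecule, taken from a public data set and computed anew, that share this pattern. For the class it counts which bonds change and which of them share an atom, nothing else in the molecule; no member has more than 10 non-hydrogen atoms. The reactant is a furan, a five-membered ring of four carbon atoms and one oxygen atom, with the ethyl and amino groups as its two substituents. The oxygen joins C3 and C4, which share no bond in this structure, and C9 and C5 complete the ring from C3 back to C4. Its two ring double bonds are drawn between C3 and C9 and between C4 and C5. C3-C4 forms, a new bond between the two carbon atoms that flank the oxygen. C3-C9 drops to a single bond, C5-C9 rises to a double bond, and C5-C4 drops to a single bond. The product is bicyclic: a three-membered ring holding the oxygen atom and a four-membered ring of carbon atoms. The two rings share the new C3-C4 bond. C3 now bears the ethyl group, the oxygen, C4 and C9; C4 bears the oxygen, C3, C5 and its hydrogen; C5 bears the amino group and its double bond to C9. The two barriers told here count from the minimum at the reactant end of the path; in this class one molecule passes through the saddle point; all at B3LYP-D3(BJ)/def2-SVP in the gas phase, the geometries and harmonic frequencies too. No vibration is ever at rest; what all of them keep at absolute zero is the zero-point energy, and its change enters the barrier. In electronic energy the barrier is 92.0 kcal/mol, with zero-point energy 88.8 kcal/mol: this step's correction comes to -3.2 kcal/mol. Counted over 57 of the class's steps, the correction has a median of -2.8 kcal/mol; the middle four fifths reach from -3.2 kcal/mol to -2.1 kcal/mol; the step told here lies at the lower end of that range. An estimate for a further step of the class: its electronic barrier with 2.8 kcal/mol taken off, give or take 0.7 kcal/mol; at least four counted steps in five bear that out. Tried on this step: 92.0 kcal/mol with 2.8 kcal/mol taken off comes to 89.2 kcal/mol; the calculation gives 88.8 kcal/mol: 0.4 kcal/mol off, inside the margin.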